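I have this step, `CC/[CH:9]=[N+:4](/C)[CH2-:2].C/[CH:1]=[CH:6]\OC(F)(F)F>>CC[C@H:9]1[N:4](C)[CH2:2][C@H:1](C)[C@@H:6]1OC(F)(F)F`, and a blind forecast for it from somebody who saw only the structures: how high is the barrier, how long are the forming bonds, and what kind of transition state is it?

The forecaster reasoned that the bare methylene carbon C2 should be the electron-rich end of the ylide and should lead the attack. Before we follow that thought, let us be clear about what is on the page.

The step drawn here, read from left to right, is a 1,3-dipolar cycloaddition of an azomethine ylide to an alkene.

Partner A is `[CH2-:2]/[N+:4](C)=[CH:9]\CC`, which bears C2, N4 and C9, and partner B is `C/[CH:1]=[CH:6]\OC(F)(F)F`, which bears C1 and C6.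

Read off the drawing, N4 carries the positive formal charge and C2 the negative one, while C9 is double-bonded to N4 and bears an ethyl group. In partner B a double bond joins C1, which bears a methyl group, to C6, which bears the trifluoromethoxy group. The bonds C2-C1 and C9-C6 form, so a five-membered ring closes with N4 in it.

Now back to the forecaster, one question at a time. The forecaster expected C2-C1 to be the shorter bond because of the lone methyl group on C1. The forecaster reasoned that both ends of C9-C6 would bear groups and that C6 would be the less nucleophilic carbon. It concluded that this distance should trail C2-C1.

For the barrier, the forecaster reasoned that partner B would lack a strong electron-withdrawing group, so the frontier orbital gap should be larger than for an acceptor alkene. The forecaster judged that this gap and the cis pair of groups should set the barrier, and it guessed a figure for it. The forecaster pictured the ring only partly developed and expected a central transition state.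

Now let us see what the calculation gives, beginning with the path itself. The path has a single stage, and its saddle point has a single imaginary frequency of 302i cm-1.

You asked about the forming bonds, so take C9-C6 to begin with. The optimised structure has a C9-C6 distance of 2.42 Å at the transition state. The forecast of 2.35 Å for C9-C6 turned out 0.07 Å too short, which counts as a hit.

The partner bond is C2-C1, and here the same structure has a C2-C1 distance of 2.49 Å. The forecast of 2.20 Å for C2-C1 turned out 0.29 Å too short. C9-C6 at the transition state, 2.42 Å, is shorter than C2-C1, 2.49 Å. The forecaster's guess that C2-C1 would be the shorter bond does not hold. For scale, the path ends with a C9-C6 distance of 1.54 Å at the product end of the path and a C2-C1 distance of 1.53 Å.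

Distances alone leave open how far the bonding has come, so we need one convention: the charges are IAO charges and the bond orders are of Wiberg's kind, in the IAO basis, at B3LYP-D3(BJ)/def2-SVP. The saddle point has C9-C6 with a bond order of 0.25 at the transition state and C2-C1 with a bond order of 0.26. In the ylide and the alkene it has C9-N4 with a bond order of 1.33, C2-N4 with a bond order of 1.32 and C6-C1 with a bond order of 1.63. On average the two forming bonds stand at 24% of their change in bond order. At the transition state, C2-C1 and C9-C6 are about equally far along.

That brings us to the character of the transition state. The blind forecast that the transition state would be central does not hold: this is an early transition state.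

Energies remain, and they need their setting: the setting, unless another is named: electronic energy, M06-2X/def2-TZVP//B3LYP-D3(BJ)/def2-SVP, the gas phase, with a barrier measured from the separated molecules.

Start with the orbitals of the two partners. Partner A has the HOMO of partner A at -4.1 eV at B3LYP-D3(BJ)/def2-SVP and the LUMO of partner A at 0.0 eV at B3LYP-D3(BJ)/def2-SVP. Partner B has the HOMO of partner B at -7.0 eV at B3LYP-D3(BJ)/def2-SVP and the LUMO of partner B at 0.2 eV at B3LYP-D3(BJ)/def2-SVP. The gap from the HOMO of partner B to the LUMO of partner A at B3LYP-D3(BJ)/def2-SVP, 7.1 eV, is larger than the gap from the HOMO of partner A to the LUMO of partner B at B3LYP-D3(BJ)/def2-SVP, 4.3 eV.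

As for the flow of charge between the two, partner A has given up 0.18 e of charge at the transition state, and partner B has taken up 0.18 e of charge at the transition state.

Next comes the price of reaching the saddle-point geometry. Partner A needs 8.1 kcal/mol of electronic energy to distort partner A into its transition-state shape at B3LYP-D3(BJ)/def2-SVP in the gas phase.

Partner B needs 7.7 kcal/mol of electronic energy to distort partner B into its transition-state shape at B3LYP-D3(BJ)/def2-SVP in the gas phase.

Against these costs stands an electronic interaction energy of -17.2 kcal/mol between the two distorted partners at the transition state at B3LYP-D3(BJ)/def2-SVP in the gas phase.

Over the whole step, the calculation has a reaction energy that comes to -68.6 kcal/mol in electronic energy between the separate, relaxed molecules of the two sides at M06-2X/def2-TZVP//B3LYP-D3(BJ)/def2-SVP in the gas phase.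

Finally, the height you asked about: the calculation gives a barrier of 2.7 kcal/mol in electronic energy above the separated molecules at M06-2X/def2-TZVP//B3LYP-D3(BJ)/def2-SVP in the gas phase. The blind forecast of 16.0 kcal/mol for the barrier in electronic energy above the separated molecules at M06-2X/def2-TZVP//B3LYP-D3(BJ)/def2-SVP in the gas phase turned out 13.3 kcal/mol too high.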